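Start with the bonds, and read them off this drawing: `C1CC1[C:9](=[O:1])[N-:5][N+:3]#[C:8]C1CC1>>C1CC1[c:9]1[o:1][c:8](C2CC2)[n:3][n:5]1`. The reactant is an open chain running O1, C9, N5, N3, C8, and the two ends of that chain have to meet. One bond has to be made, C8-O1, and the drawing marks none that has to break outright. Other bonds shift as well: C9-O1 drops to a single bond, N5-C9 rises to a double bond, and C8-N3 drops from a triple to a double bond. In the reactant, N5 is drawn with a negative charge and N3 with a positive one, and the product is drawn uncharged. A cyclopropyl ring stands on C9 and another on C8, at both ends of the arrow.

The step drawn here, read from left to right, is a ring closure of an N-acyl nitrile imine to a 1,3,4-oxadiazole.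

What do you want to know? How high is the barrier? Does the number move when you change the kind of energy? Does it move when you change the level?

Here is our reference point: energies are given in electronic energy at ωB97M-V/def2-TZVP//B3LYP-D3(BJ)/def2-SVP in the gas phase and a barrier is counted from the reactant at its lowest located minimum, unless something else is named. From that base, the step has a barrier of 4.7 kcal/mol in electronic energy above the reactant at its lowest located minimum at ωB97M-V/def2-TZVP//B3LYP-D3(BJ)/def2-SVP in the gas phase.

What happens when you bring in zero-point energy? You get a barrier of 4.4 kcal/mol in electronic energy with zero-point energy above the reactant at its lowest located minimum at ωB97M-V/def2-TZVP//B3LYP-D3(BJ)/def2-SVP in the gas phase. Enthalpy comes next, with a barrier of 3.8 kcal/mol in enthalpy above the reactant at its lowest located minimum at ωB97M-V/def2-TZVP//B3LYP-D3(BJ)/def2-SVP in the gas phase. Now free energy: the step shows a barrier of 5.8 kcal/mol in free energy (harmonic, 1 atm) above the reactant at its lowest located minimum at ωB97M-V/def2-TZVP//B3LYP-D3(BJ)/def2-SVP in the gas phase.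

The treatment of low modes after Grimme gives each vibration an entropy between that of a harmonic oscillator and that of a free rotor, closer to the rotor the softer the vibration, while zero-point energy and enthalpy stay harmonic. Using that treatment, you arrive at a barrier of 5.2 kcal/mol in free energy (low modes after Grimme, 1 atm) above the reactant at its lowest located minimum at ωB97M-V/def2-TZVP//B3LYP-D3(BJ)/def2-SVP in the gas phase.

Now the standard state. Change it and you read a barrier of 5.8 kcal/mol in free energy (harmonic, 1 M) above the reactant at its lowest located minimum at ωB97M-V/def2-TZVP//B3LYP-D3(BJ)/def2-SVP in the gas phase. The treatment of low modes gives, in the same way, a barrier of 5.2 kcal/mol in free energy (low modes after Grimme, 1 M) above the reactant at its lowest located minimum at ωB97M-V/def2-TZVP//B3LYP-D3(BJ)/def2-SVP in the gas phase.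

Now keep the geometries and change the method. With the saddle point and the minima on both sides kept as optimised at B3LYP-D3(BJ)/def2-SVP, the barrier in electronic energy above the reactant at its lowest located minimum in the gas phase comes to 6.3 kcal/mol at B3LYP-D3(BJ)/def2-SVP, 4.5 kcal/mol at B3LYP-D3(BJ)/6-31G(d), 7.3 kcal/mol at M06-2X/6-311+G(d,p), 6.6 kcal/mol at PBE0-D3(BJ)/def2-SVP and 4.7 kcal/mol at ωB97M-V/def2-TZVP. Take two of those against the geometry's own level. Set against B3LYP-D3(BJ)/def2-SVP, B3LYP-D3(BJ)/6-31G(d)//B3LYP-D3(BJ)/def2-SVP lowers the barrier, counted from the reactant at its lowest located minimum, by 1.8 kcal/mol; both barriers are in electronic energy in the gas phase. Set against B3LYP-D3(BJ)/def2-SVP, PBE0-D3(BJ)/def2-SVP//B3LYP-D3(BJ)/def2-SVP moves the barrier, counted from the reactant at its lowest located minimum, by 0.3 kcal/mol: the two values count as about the same; both barriers are in electronic energy in the gas phase.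

Where does the path end? The step has a -31.2 kcal/mol reaction energy in electronic energy between the minima at the two ends of the path at B3LYP-D3(BJ)/def2-SVP in the gas phase. The same step shows a -39.6 kcal/mol reaction energy in electronic energy between the minima at the two ends of the path at ωB97M-V/def2-TZVP//B3LYP-D3(BJ)/def2-SVP in the gas phase.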